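This case can be opened from the drawn molecules alone. The diazo compound `CC[C:1](C)=[N+:6]=[N-:9]` has its carbon, C1, bonded to a methyl group, an ethyl group and N6, and N6 is bonded in turn to the terminal nitrogen N9. Formal charges stand on these two nitrogens, a positive one on N6 and a negative one on N9. The alkyne `[CH:5]#[C:2]CC#N` has two distinct ends: C5 bears a hydrogen, whereas C2 bears the cyanomethyl group. A methylene group lies between the triple bond and the cyano group.

C1 and N9 must each bond to one alkyne carbon, and the two ends of the alkyne allow two assignments. One is drawn as `CC[C:1](C)=[N+:6]=[N-:9].N#CC[C:2]#[CH:5]>>CC[C@:1]1(C)[N:6]=[N:9][CH:5]=[C:2]1CC#N`. Here C1-C2 and N9-C5 form, and the product `CC[C@:1]1(C)[N:6]=[N:9][CH:5]=[C:2]1CC#N` has the cyanomethyl group on the ring carbon joined to C1. This path goes by the name substituted carbon at carbon. The other assignment is drawn as `CC[C:1](C)=[N+:6]=[N-:9].N#CC[C:2]#[CH:5]>>CC[C@:1]1(C)[N:6]=[N:9][C:2](CC#N)=[CH:5]1`. Here C1-C5 and N9-C2 form, and the product `CC[C@@:1]1(C)[CH:5]=[C:2](CC#N)[N:9]=[N:6]1` has the cyanomethyl group on the ring carbon joined to N9. This path goes by the name substituted carbon at nitrogen. Each product has a ring of five atoms, and the two rings differ in where the cyanomethyl group sits. On both paths C1-N6 drops to a single bond and C2-C5 drops to a double bond.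

From the structures alone, a forecaster had to choose between these assignments. The forecaster reasoned that C1 would be a strongly nucleophilic terminus and that the alkyne would be the electron-poorer partner. It reasoned that the inductive pull of the cyanomethyl group would make C5 the more electrophilic end. C1 should then bond to C5, while N9 would close onto C2. The forecaster also argued that C1 would meet the bare C5 more readily than the substituted C2. It judged that the saturated cyanomethyl group would give only a moderate electronic bias. The forecaster expected that the substituted carbon at nitrogen path would have the lower barrier, and it guessed a figure for the gap.

The setting, unless another is named: electronic energy, ωB97M-V/def2-TZVP//B3LYP-D3(BJ)/def2-SVP, the gas phase, with a barrier measured from the separated molecules. On the direction between the two paths: the blind forecast that the substituted carbon at nitrogen path would have the lower barrier holds: the barrier in electronic energy above the separated molecules at ωB97M-V/def2-TZVP//B3LYP-D3(BJ)/def2-SVP in the gas phase on the substituted carbon at carbon path, 11.6 kcal/mol, is higher than that on the substituted carbon at nitrogen path, 8.7 kcal/mol. The blind forecast of 2.5 kcal/mol for the gap by which the substituted carbon at nitrogen path would lie below the other, both barriers taken in electronic energy above the separated molecules at ωB97M-V/def2-TZVP//B3LYP-D3(BJ)/def2-SVP in the gas phase, came out 0.4 kcal/mol too small, which counts as a hit.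

For the fork as a whole, the substituted carbon at nitrogen path is favoured over the substituted carbon at carbon path, of the paths computed. Measured between the two transition states, the barrier in electronic energy above the separated molecules at ωB97M-V/def2-TZVP//B3LYP-D3(BJ)/def2-SVP in the gas phase of the substituted carbon at nitrogen path lies 2.9 kcal/mol below that of the substituted carbon at carbon path. For the two ring products, the reaction energy in electronic energy between the separate, relaxed molecules of the two sides at ωB97M-V/def2-TZVP//B3LYP-D3(BJ)/def2-SVP in the gas phase on the substituted carbon at nitrogen path, -64.3 kcal/mol, is lower than that on the substituted carbon at carbon path, -62.8 kcal/mol.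

What do the two transition states have in common, and where do they part? In each, C1, N6, N9, C2 and C5 are the reacting atoms, and they form a ring of five atoms. The charges are IAO charges and the bond orders are of Wiberg's kind, in the IAO basis, at B3LYP-D3(BJ)/def2-SVP. On position along the path, the transition state is early in both paths. The two paths are about the same in the mean share of their change in bond order that the two forming bonds have made and the charge on C1, all at the transition state.

The paths part on synchronicity: the synchronicity at the transition state of the substituted carbon at nitrogen path, 0.83, is smaller than that at the transition state of the substituted carbon at carbon path, 0.92. Turning to the terminal nitrogen, the charge on N9 at the transition state of the substituted carbon at nitrogen path, -0.13 e, is more negative than that at the transition state of the substituted carbon at carbon path, -0.10 e. The two alkyne carbons carry a charge of -0.09 e on C2 at the transition state of the substituted carbon at carbon path and a charge of -0.23 e on C5. Their counterparts carry a charge of -0.07 e on C2 at the transition state of the substituted carbon at nitrogen path and a charge of -0.24 e on C5.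

Beside the barriers already given stands a second pair: the barrier in electronic energy above the separated molecules at B3LYP-D3(BJ)/def2-SVP in the gas phase on the substituted carbon at carbon path, 8.2 kcal/mol, is higher than that on the substituted carbon at nitrogen path, 5.7 kcal/mol.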